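`C[C:8]1=[CH:3][C@H:7](F)[O:2]1`

A methyl group on C8 and a fluorine on C7 are the two substituents of the reactant in `C[C:8]1=[CH:3][C@H:7](F)[O:2]1>>C[C:8](/[CH:3]=[CH:7]/F)=[O:2]`. The remaining positions are simple: C3 carries one hydrogen, C7 carries one hydrogen beside its fluorine, and O2 carries no substituent. The ring of the reactant has four members, one oxygen and three carbons. Going round it, O2 is singly bonded to C8 and to C7, C8 is doubly bonded to C3, and C3 is singly bonded to C7. C8 therefore has three neighbours: O2, C3 and the methyl carbon. C7 has four different neighbours, namely O2, C3, fluorine and hydrogen, and it is the one stereocentre of the reactant.

The product `C[C:8](=[O:2])/[CH:3]=[CH:7]/F` has no ring. It contains the same count of each element as the reactant, so the two structures are isomers. The methyl group remains on C8, the fluorine remains on C7, and each hydrogen stays on its carbon. The difference lies in the bonding among O2, C8, C3 and C7. C8 is now a carbonyl carbon, and the carbon-carbon double bond carries C8 and the fluorine on opposite sides, as drawn. C7 has three neighbours in the product, so the stereocentre is gone.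

Setting the two drawn structures side by side gives the bond changes. O2-C7 breaks, and this is the cut that opens the ring. O2-C8 rises to a double bond. C3-C7 rises to a double bond. C8-C3 drops to a single bond. Each bond of the ring thus changes in this one step, whereas the bonds to the methyl group and to fluorine stay as drawn. How high is the barrier to this opening?

Each number in a solvent rests on single points at the gas-phase geometries, in electronic energy at B3LYP-D3(BJ)/def2-SVP, and is set against the gas phase; the barrier is counted from the minimum at the reactant end of the path; up to 0.5 kcal/mol counts as about the same. For this ring opening the calculation gives a barrier of 19.7 kcal/mol in the gas phase. In the conductor-like model acetonitrile lowers the barrier by 0.3 kcal/mol and toluene lowers it by 0.1 kcal/mol: both count as about the same as in the gas phase. In SMD acetonitrile raises the barrier by 0.3 kcal/mol and toluene raises it by 0.3 kcal/mol: both count as about the same as in the gas phase. Between the conductor-like model and SMD the barrier differs most for acetonitrile: by 0.6 kcal/mol, SMD's being the higher. The charges are IAO charges. The labelled atoms are O2, C3, C7 and C8, the ring atoms of the reactant as drawn; at them O2-C7 breaks, O2-C8 and C3-C7 each rise to a double bond, and C8-C3 drops to a single bond. At the transition state the labelled atoms bear 0.14 e more charge, signs aside, than at the reactant end of the path. Of every 100 steps computed alike whose labelled atoms bear over 0.10 e more charge, signs aside, at the transition state, acetonitrile in the conductor-like model lowers the barrier in 64, leaves it about the same in 20 and raises it in 16: this step is one of the 20 with about the same barrier; in SMD acetonitrile leaves this step's barrier about the same.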